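How does the step `C1CC[S:5]C1.C1C[CH:4]([F:1])C1>>C1CC[S+:5]([CH:4]2CCC2)C1.[F-:1]` run along its path, and how high is its barrier?

One partner is a saturated five-membered ring with one sulfur atom in it. The other is a saturated four-membered carbon ring bearing one fluorine. S5 is the ring sulfur, with a methylene carbon on either side. C4 is the ring carbon that carries F1 and one hydrogen, and a ring methylene group sits next to it on each side. As drawn on the right, S5 carries a formal positive charge and F1 stands alone as fluoride with a formal negative charge. S5-C4 forms and C4-F1 breaks. The step drawn here, read from left to right, is a bimolecular alkylation of a sulfide by an alkyl halide to a sulfonium salt.

The forecaster reasoned that a secondary cyclobutyl cation would be poorly stabilized, so the path should run through one saddle point in one stage. It argued that fluoride would be the worst of the halide leaving groups. It judged that the ring around C4 would resist the trigonal arrangement needed at the transition state. It reasoned that neutral sulfur would have to build charge separation from neutral partners. The forecaster concluded that these features should make the step hard. The forecaster reasoned that so reluctant a leaving group should place the transition state late. It expected S5-C4 to change before C4-F1 along the path.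

As for the path itself, energies are given in electronic energy at B3LYP-D3(BJ)/ma-def2-SVP (with p functions on hydrogen) in a conductor-like polarizable continuum model of acetonitrile, unless something else is named, and a barrier is counted from the complex of the two partners; the geometries were optimised in that medium too. By bond order is meant the Wiberg bond order in the IAO basis, by charge the IAO charge. The atoms to watch are S5, C4 and F1. 3% into the stretch of the path in which the bonds change, the electronic energy at B3LYP-D3(BJ)/ma-def2-SVP (with p functions on hydrogen) in a conductor-like polarizable continuum model of acetonitrile stands at 11.5 kcal/mol above the complex of the two partners; S5-C4 is 2.89 Å long (bond order 0.04), C4-F1 is 1.53 Å long (0.75).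

Where does the transition state lie? The transition state lies at 56% of the stretch of the path in which the bonds change. The blind forecast that the transition state would be late does not hold: the two forming and breaking bonds have made 59% of their change in bond order at the transition state, on average: by that measure (under 40% early, over 60% late) it is central; where it lies on the way, in per cent of the stretch, is another measure.

Do S5-C4 and C4-F1 change in one sweep or one after the other? C4-F1 reaches half of its change at 38% of the stretch of the path in which the bonds change; S5-C4 reaches half of its change at 59% of that stretch. At the transition state, C4-F1 is further along than S5-C4. The blind forecast that S5-C4 would change before C4-F1 along the path has the numbers leaning against it: they put C4-F1 ahead, though not by enough on every measure for a firm call.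

How high is the saddle point? The climb to it comes out as a barrier in electronic energy above the complex of the two partners at ωB97M-V/def2-TZVP//B3LYP-D3(BJ)/ma-def2-SVP (with p functions on hydrogen) in a conductor-like polarizable continuum model of acetonitrile that comes to 41.8 kcal/mol. Beside it stands a barrier in electronic energy above the complex of the two partners at B3LYP-D3(BJ)/ma-def2-SVP (with p functions on hydrogen) in a conductor-like polarizable continuum model of acetonitrile that comes to 34.2 kcal/mol. The blind forecast of 33.0 kcal/mol for the barrier in electronic energy above the complex of the two partners at B3LYP-D3(BJ)/ma-def2-SVP (with p functions on hydrogen) in a conductor-like polarizable continuum model of acetonitrile came out 1.2 kcal/mol too low, which counts as a hit. Turning to the shape of the path, the blind forecast that the path would run in one stage holds: the path runs in one stage.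

Now S5-C4 and C4-F1 once more, beyond the transition state. 74% into the stretch of the path in which the bonds change, the electronic energy at B3LYP-D3(BJ)/ma-def2-SVP (with p functions on hydrogen) in a conductor-like polarizable continuum model of acetonitrile stands at 31.2 kcal/mol above the complex of the two partners; S5-C4 is 2.25 Å long (bond order 0.64), C4-F1 is 2.30 Å long (0.12). At 74% of that stretch the path is not yet at its end: the energy there lies 19.5 kcal/mol above the minimum at the product end of the path. The calculation finds an 11.7 kcal/mol reaction energy in electronic energy between the minima at the two ends of the path at B3LYP-D3(BJ)/ma-def2-SVP (with p functions on hydrogen) in a conductor-like polarizable continuum model of acetonitrile.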